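`c1csc([C:5]#[N+:8][O-:1])c1.CO/[CH:6]=[CH:4]/C=O`

If I keep the same structures and only swap the level of theory, what happens to the barrier of this step?

Start with the ring in which the bonds change: at the saddle point the reacting atoms O1, N8, C5, C4 and C6 form a ring of five. Here is the step as drawn: `c1csc([C:5]#[N+:8][O-:1])c1.CO/[CH:6]=[CH:4]/C=O>>CO[C@@H:6]1[O:1][N:8]=[C:5](c2cccs2)[C@H:4]1C=O`. The step drawn here, read from left to right, is a 1,3-dipolar cycloaddition of a nitrile oxide to an alkene.

On the left, C5 carries the thiophene ring and is drawn triple to N8, with a formal positive charge on N8 and a formal negative charge on O1. In the other molecule, C4 and C6 are joined by a double bond; C4 bears the aldehyde group and C6 the methoxy group. Reading across the arrow, two bonds form: C5-C4 and O1-C6. C4-C6 drops to a single bond, C5-N8 is drawn double on the right, and the formal charges are gone.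

The saddle point and the minima on both sides were optimised at B3LYP-D3(BJ)/def2-SVP in the gas phase. The other two levels, B3LYP-D3(BJ)/6-31G(d) and M06-2X/6-311+G(d,p), are single points on those geometries. That leaves two questions. Which way does the barrier shift at each of the other levels, and by how much? And what does the barrier come to at each level?

Energies are given in electronic energy at B3LYP-D3(BJ)/def2-SVP in the gas phase and a barrier is counted from the separated molecules, unless something else is named. Take the level with a change of basis set alone: from B3LYP-D3(BJ)/def2-SVP to B3LYP-D3(BJ)/6-31G(d)//B3LYP-D3(BJ)/def2-SVP the barrier, counted from the separated molecules, falls by 1.8 kcal/mol; both barriers are in electronic energy in the gas phase. Then take the level with another functional and another basis set: from B3LYP-D3(BJ)/def2-SVP to M06-2X/6-311+G(d,p)//B3LYP-D3(BJ)/def2-SVP the barrier, counted from the separated molecules, rises by 5.4 kcal/mol; both barriers are in electronic energy in the gas phase.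

Now the barriers themselves, in the same order. The calculation starts from a barrier of 6.3 kcal/mol above the separated molecules, in electronic energy at B3LYP-D3(BJ)/def2-SVP in the gas phase. Next comes a barrier of 4.5 kcal/mol above the separated molecules, in electronic energy at B3LYP-D3(BJ)/6-31G(d)//B3LYP-D3(BJ)/def2-SVP in the gas phase. The third value is a barrier of 11.7 kcal/mol above the separated molecules, in electronic energy at M06-2X/6-311+G(d,p)//B3LYP-D3(BJ)/def2-SVP in the gas phase.

What about the energy of the whole step, from one side of the arrow to the other? The step has a -38.0 kcal/mol reaction energy between the separate, relaxed molecules of the two sides, in electronic energy at B3LYP-D3(BJ)/def2-SVP in the gas phase. Beside it stands a -41.8 kcal/mol reaction energy between the separate, relaxed molecules of the two sides, in electronic energy at B3LYP-D3(BJ)/6-31G(d)//B3LYP-D3(BJ)/def2-SVP in the gas phase. The third value is a -45.1 kcal/mol reaction energy between the separate, relaxed molecules of the two sides, in electronic energy at M06-2X/6-311+G(d,p)//B3LYP-D3(BJ)/def2-SVP in the gas phase.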